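As drawn, the two aldehydes `[O:4]=[CH:2]C1OCCO1` and `CC(=O)OC[CH:2]=[O:4]` differ in the group on the carbonyl carbon C2, and both meet the same diene, `[CH2:1]=[CH:3]/[CH:5]=[CH:6]\C`, which carries a methyl group on its end carbon C6. For the first aldehyde the reaction reads `C/[CH:6]=[CH:5]\[CH:3]=[CH2:1].C1COC([CH:2]=[O:4])O1>>C[C@H:6]1[CH:5]=[CH:3][CH2:1][C@H:2](C2OCCO2)[O:4]1`, closing a ring through the new bonds C1-C2 and C6-O4; the second aldehyde closes its ring through the same two bonds. The varied group stands directly on a reacting atom, C2, an end of the new bond C1-C2. In the 1,3-dioxolan-2-yl group, the atom attached to C2 is a ring carbon bearing two oxygens. In the acetoxymethyl group, it is a methylene bearing one ester oxygen.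

The forecaster reasoned that the barrier would fall as C2 became more electrophilic. The two oxygens on the ring carbon should pull electron density away from the carbonyl group, and the single ester oxygen should pull on C2 more weakly. The forecaster judged that the branched ring carbon near C2 would offset part of this electronic gain. The forecaster expected the 1,3-dioxolan-2-yl member to have the lower barrier, and the forecaster guessed a size for the gap.

Unless the sentence names something else, read every energy as electronic energy at ωB97M-V/def2-TZVP on geometries from B3LYP-D3(BJ)/def2-SVP in the gas phase and every barrier as measured from the separated molecules. The blind forecast that the 1,3-dioxolan-2-yl member would have the lower barrier holds: the barrier in electronic energy above the separated molecules at ωB97M-V/def2-TZVP//B3LYP-D3(BJ)/def2-SVP in the gas phase for the acetoxymethyl member, 26.1 kcal/mol, is higher than that for the 1,3-dioxolan-2-yl member, 22.9 kcal/mol. On the size of the gap, the blind forecast of 1.5 kcal/mol for the gap by which the 1,3-dioxolan-2-yl member would lie below the other, both barriers taken in electronic energy above the separated molecules at ωB97M-V/def2-TZVP//B3LYP-D3(BJ)/def2-SVP in the gas phase, came out 1.7 kcal/mol too small, which counts as a hit. In the calculation, the barrier in electronic energy above the separated molecules at ωB97M-V/def2-TZVP//B3LYP-D3(BJ)/def2-SVP in the gas phase of the 1,3-dioxolan-2-yl member lies 3.2 kcal/mol below that of the acetoxymethyl member.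

The transition states come next. By bond order is meant the Wiberg bond order in the IAO basis, by charge the IAO charge, at B3LYP-D3(BJ)/def2-SVP. The two bonds to examine are C1-C2, on the carbon bearing the group, and its partner C6-O4. At the transition state of the 1,3-dioxolan-2-yl member, C1-C2 is further along than C6-O4. The transition state is early in both members. The two members are about the same in the mean share of their change in bond order that the two forming bonds have made, the charge on C1, the charge on C6, the charge on O4 and the synchronicity, all at the transition state. At the carbon bearing the group, the charge on C2 at the transition state of the acetoxymethyl member, 0.17 e, is more positive than that at the transition state of the 1,3-dioxolan-2-yl member, 0.14 e.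

Where the step ends, the reaction energy in electronic energy between the separate, relaxed molecules of the two sides at ωB97M-V/def2-TZVP//B3LYP-D3(BJ)/def2-SVP in the gas phase for the 1,3-dioxolan-2-yl member, -34.0 kcal/mol, is lower than that for the acetoxymethyl member, -30.3 kcal/mol. As a second pair of barriers, the barrier in electronic energy above the separated molecules at B3LYP-D3(BJ)/def2-SVP in the gas phase for the 1,3-dioxolan-2-yl member, 16.2 kcal/mol, is lower than that for the acetoxymethyl member, 19.6 kcal/mol.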